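Student: Here is the step, `C=C/[CH:6]=[N+:3](/C)[O-:1].CN(C)C(=O)[C:8]#[N:9]>>C=C[C@@H:6]1[N:3](C)[O:1][C:8](C(=O)N(C)C)=[N:9]1`. Which bonds have to be made and broken, and what sits on each reacting atom?

Tutor: Two bonds form, C6-N9 and O1-C8; C6-N3 drops to a single bond, and N9-C8 drops to a double bond. The step drawn here, read from left to right, is a 1,3-dipolar cycloaddition of a nitrone to a nitrile.

Take the left-hand molecule. Its three reacting atoms run in a chain: C6, then N3, then O1. C6 is a carbon with one hydrogen, double-bonded to N3, and it carries a vinyl group, which stays as drawn on both sides of the arrow. N3 carries a methyl group and the formal positive charge. O1 is bonded to N3 alone and carries the formal negative charge, so the molecule is neutral overall, with its two charges on neighbouring atoms.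

Now the right-hand molecule. Its two reacting atoms are the ends of a triple bond. N9 is the terminal atom and carries nothing but that bond. C8 carries, as its one substituent, the carbonyl carbon of a dimethylamide group, whose nitrogen holds two methyl groups. That group also stays as drawn on both sides of the arrow.

Now match the ends: C6 at one end of the chain meets N9, and O1 at the other end meets C8.

The product holds a new five-membered ring, closed by the two new bonds. C6 is now a saturated ring carbon bearing its hydrogen and the vinyl group, drawn with one defined configuration. N3 and O1 are now neutral ring atoms, and C8 bears the dimethylamide group and a double bond to N9.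

Both barriers are electronic energies in the gas phase, counted from the separated molecules, on geometries from B3LYP-D3(BJ)/def2-SVP. -7.1 kcal/mol: by so much this step's barrier moves from B3LYP/def2-SVP, 18.2 kcal/mol, to B3LYP-D3(BJ)/def2-SVP, 11.1 kcal/mol. Its class, 36 steps computed alike, has a median of -6.6 kcal/mol for that change, with eight of ten from -7.4 kcal/mol to -5.7 kcal/mol: this step lies inside that span. What to allow for on a next step of this class computed alike: 0.9 kcal/mol around the barrier at B3LYP/def2-SVP with the class's median added, as in eight of ten or more of these steps. This step's own sum, 11.6 kcal/mol, misses its barrier at B3LYP-D3(BJ)/def2-SVP by 0.5 kcal/mol: within the allowance; with nothing added the two barriers lie 7.1 kcal/mol apart; this step is one of the 36 steps counted.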